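The step `CC(C)(N([CH2:8][C@@H:6]([O:1][C:2](=[O:9])C)CO/N=C(/c1oc2ccccc2n1)Cl)C(C)C)C>>C[C:2](=[O:1])[OH:9].c1c2c(ccc1)oc(n2)/C(=N/OC/[CH:6]=[CH:8]\N(C(C)C)C(C)(C)C)Cl` forms O9-H8 and breaks O1-C6 and C8-H8. The drawing shows a loss of acetic acid from an acetate. In the reactant, O1 joins C6 to the acetyl carbon C2, which carries the carbonyl oxygen O9. H8 sits on C8, the carbon next to C6, and C8 bears a nitrogen substituted with an isopropyl and a tert-butyl group. C6 also bears a methylene group, linked through oxygen and nitrogen to a chlorine-bearing carbon attached to a benzoxazole ring. In the drawn product, the former H8 is bonded to O9, so the oxygen that takes up the hydrogen belongs to the same acetate that leaves C6. C2-O9 falls to a single bond, C2-O1 becomes a double bond, and C6-C8 becomes double. Throughout, GFN2-xTB gave the bond orders, of Wiberg's kind. How long is each of the three bonds that form or break at the saddle point, and what bond orders do they and C2-O9, C2-O1 and C6-C8 carry there? The reactant has an O1-C6 separation of 1.45 Å at the reactant end and C8-H8 measuring 1.10 Å at the reactant end. The saddle point shows 1.41 Å for O9-H8 and 2.10 Å for O1-C6 and 1.27 Å for C8-H8. The product has O9-H8 measuring 0.98 Å at the product end. At the transition state, the calculation shows O9-H8 with a bond order of 0.29 at the transition state, O1-C6 with a bond order of 0.24 and C8-H8 with a bond order of 0.50. The acetate carbon and the C6-C8 bond complete the picture, with C2-O9 with a bond order of 1.43, C2-O1 with a bond order of 1.48 and C6-C8 with a bond order of 1.35. How high is the barrier, and where does the step finish in energy? Coordinates and energies were obtained with OrbMol v2 (a neural network potential). The potential aims to copy ωB97M-V/def2-TZVPD. A small network taught on like steps at the potential's target DFT level adjusted the electronic energies and left the geometries unchanged. Gas-phase electronic energy is meant, measured from the minimum at the start of the path. The computation yields an activation barrier of 50.2 kcal/mol. For the step as a whole, it yields a 2.5 kcal/mol reaction energy between the path's two minima, with the products together as one complex. A single starting conformer stands behind the barrier. Zero-point energy is not part of the electronic energies, while a hydrogen moves in this step.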